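Shown `n1c(C)[c:5]([Cl:3])c(n1CCC(n1c(cc(n1)C)C)=O)C.c1cc[c:7]([O-:8])cc1>>c1(cc(nn1C(=O)CCn1nc([c:5](c1C)[O:8][c:7]1ccccc1)C)C)C.[Cl-:3]`, the forecaster thought of C5 as the most electron-rich position of a pyrazole ring. It reasoned that no group on that ring could hold negative charge. It reasoned that two saturated carbons would leave the acyl tail only a weak inductive pull. The forecaster judged the phenoxide a delocalized and fairly weak nucleophile. It thought that the anion's charge would have to be pushed into that ring. It assumed that the anion would bind well to the acyl pyrazole tail, and that this binding would have to be given up or rearranged. From these points the forecaster inferred its figure for the barrier. The forecaster reasoned that a poor acceptor and a poor donor should make the transition state fairly late in forming the carbon-oxygen bond. It expected the carbon-chlorine bond to be clearly stretched, with charge building on the departing chloride.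

What does the drawing itself fix? What happens here is an attack of an anionic nucleophile on an aromatic carbon that carries a halogen. The substrate carries chlorine on C5, in a five-membered ring with two adjacent nitrogens, and both ring neighbours of C5 bear a methyl group. A chain of two methylene groups joins a nitrogen of that ring to a carbonyl group, and the carbonyl carbon is bonded to a nitrogen of a second five-membered ring. The phenoxide brings O8, bonded to C7 of a benzene ring and bearing the negative charge. Two bonds change as drawn: C5-O8 forms and C5-Cl3 breaks. Chloride leaves as `[Cl-]`, and in the product `n1c([c:5]([O:8][c:7]2ccccc2)c(C)n1CCC(=O)n1nc(cc1C)C)C` O8 is bonded to both C5 and C7.

What kind of numbers can answer the rest? OrbMol v2 (a neural network potential) gave structures and energies. Gas-phase electronic energy is meant, measured from the partners' complex, unless noted.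

What does it cost to reach the transition state? The step faces a 45.8 kcal/mol barrier. The blind forecast of 40.0 kcal/mol for the barrier lay 5.8 kcal/mol too low. The barrier comes from one starting conformer.

And how do the two sides of the step compare in energy? This step has a -16.8 kcal/mol reaction energy between the path's two minima, the products lying together as one complex.

Two terms need fixing before the bonds are examined: GFN2-xTB supplied charges and Wiberg bond orders.

Has charge moved between the two partners? The phenoxide has given up charge at the saddle point, and the substrate has taken up charge at the transition state.

How far have the bonds changed at that saddle point? The structure shows C5-O8 with a bond order of 0.48 in the transition state, C5-Cl3 with a bond order of 0.74 and C7-O8 with a bond order of 1.23.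

Which distances go with these bond orders? Take the new bond. The product has C5-O8 at 1.37 Å at the product end of the path. The saddle point has a C5-O8 length of 1.77 Å at the saddle. The forecast of 1.80 Å for C5-O8 turned out 0.03 Å too long.

What is the length of the breaking bond in the reactant? The calculation shows a C5-Cl3 separation of 1.73 Å at the start of the path. And at the transition state? The structure there has C5-Cl3 of length 1.89 Å at the saddle point. The guess of 2.22 Å for C5-Cl3 was 0.33 Å too long. The potential was built to copy ωB97M-V with def2-TZVPD. The energy of the saddle point was lowered by three tenths of a kcal/mol, to match DFT on related steps.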